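`CC(C)/[CH:8]=[CH:5]\[CH2:9][B:6](C)C`

Look at B6-C8 and B6-C9 in `CC(C)/[CH:8]=[CH:5]\[CH2:9][B:6](C)C>>CC(C)[C@@H:8]([B:6](C)C)[CH:5]=[CH2:9]`: which of the two has to be made, and which broken?

As drawn, from left to right, this step is a 1,3-borotropic shift of an allylboron compound.

B6-C8 forms and B6-C9 breaks: the boron passes from C9 to C8.

What is the molecule on the reactant side? A dimethylboryl group stands on the methylene carbon C9, and C9 is bonded to C5. C5 carries a double bond to C8, and C8 bears one hydrogen and an isopropyl group. As drawn, the isopropyl group and C9 stand cis across that double bond.

What is the molecule on the product side? C8 bears the boron, one hydrogen, the isopropyl group and C5, and it is a stereocentre as drawn. C5-C8 drops to a single bond and C9-C5 rises to a double bond. C9 is a methylene end, and with C5 it makes up a vinyl group on C8.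

A reaction energy is the difference between the reactant and the product, each at its lowest located minimum; the comparison is of electronic energies in the gas phase; only the level of the energy changes: the geometries are those of B3LYP-D3(BJ)/def2-SVP.

This step's reaction energy reads 3.2 kcal/mol at B3LYP/def2-SVP and 2.1 kcal/mol at B3LYP-D3(BJ)/def2-SVP; the shift is -1.1 kcal/mol.

Within the class, over 211 counted steps, the same change of level shifts the reaction energy by -1.9 kcal/mol in the median, by -2.9 kcal/mol to -0.8 kcal/mol in eight of ten; among those counted, this step lies inside that span.

As to a further step of the class, the class's rule gives its reaction energy at B3LYP-D3(BJ)/def2-SVP as the one at B3LYP/def2-SVP less 1.9 kcal/mol, with a margin of 1.1 kcal/mol, as far as that span reaches from the median; it is the shift's spread that the margin measures: how near either level comes to the true value is another matter.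

On this step: 3.2 kcal/mol less 1.9 kcal/mol gives 1.3 kcal/mol, against 2.1 kcal/mol at B3LYP-D3(BJ)/def2-SVP; the difference, 0.8 kcal/mol, is inside the margin.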